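For the step `Cc1ccc([C:8]2=[N:2]c3cc(F)ccc3O[CH2:4]2)cc1.O=C1c2ccccc2C(=O)[N:5]1[O:7]>>Cc1ccc([C:8]2=[N:2]c3cc(F)ccc3O[CH:4]2)cc1.O=C1c2ccccc2C(=O)[N:5]1[OH:7]`, how high does the barrier lie, and where does the step end?

As drawn, the step is a hydrogen atom transfer to the phthalimide N-oxyl radical.

The answer begins with the structures. The substrate `Cc1ccc([C:8]2=[N:2]c3cc(F)ccc3O[CH2:4]2)cc1` holds a six-membered ring with one nitrogen and one oxygen, fused to a benzene ring that bears fluorine. C4 is a methylene carbon between the ring oxygen and C8. C8 is double-bonded to N2 and carries the methylphenyl group. C4 has two hydrogens, and the drawing moves only H4. The phthalimide oxyl `[O:7][N:5]1C(=O)c2ccccc2C1=O` has O7 on N5, and N5 stands between two carbonyl groups. H4-O7 forms and C4-H4 breaks. In the product `Cc1ccc([C:8]2=[N:2]c3cc(F)ccc3O[CH:4]2)cc1` C4 is the radical centre, bonded to C8 and the ring oxygen, and the other product `O=C1c2ccccc2C(=O)[N:5]1[OH:7]` carries the former H4 on O7. In the drawing C8-C4 is single on both sides and C8-N2 is double on both sides.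

Three questions on geometry are open. How long are the two bonds to H4 at the saddle? Do C8-C4 and C8-N2 change in length, although the drawing shows them unchanged? Does N5-O7 change in length?

The saddle point shows lengths of 1.32 Å for H4-O7 and 1.27 Å for C4-H4 in the transition state. These two compare with C4-H4 of length 1.08 Å in the path's first minimum and H4-O7 measuring 0.97 Å in the path's last minimum.

On the substrate side, the computation finds C8-C4 measuring 1.51 Å in the path's first minimum and C8-N2 measuring 1.28 Å at the path's start. Beside these stand C8-C4 measuring 1.47 Å at the transition state and C8-N2 measuring 1.29 Å in the transition state. The third picture has C8-C4 at 1.37 Å in the path's last minimum and C8-N2 measuring 1.34 Å at the end of the path. On the oxyl side, the computed structures hold N5-O7 measuring 1.25 Å at the path's start, N5-O7 measuring 1.32 Å at the transition state and N5-O7 measuring 1.36 Å at the path's end.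

Two things remain: the height of the barrier and the place where the step ends. For the energies, barriers are counted from the complex of both partners, in gas-phase free energy (low modes after Grimme, 1 atm and 298 K). A neural network potential named OrbMol v2 gave the energies and geometries. The potential approximates ωB97M-V with def2-TZVPD. A small network taught on similar steps at the potential's target DFT level corrected each electronic energy. The hydrogen transfer meets a barrier of 15.6 kcal/mol. The step closes with a reaction energy of -11.3 kcal/mol between the two end minima, with the products together as one complex. Just one starting conformer and arrangement of the partners was followed. The correction enters the electronic energy only, and the thermal terms are the potential's own.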